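`Cl[C:8]1=[CH:7][CH:2]=[CH:6]CC1.O=C[CH:9]=[CH2:4]`

What does exchanging the formyl group on C9 of the dienophile for a trifluoroacetyl group do to the barrier and the transition state of this cycloaddition with a chlorinated cyclic diene?

The reaction as drawn is `Cl[C:8]1=[CH:7][CH:2]=[CH:6]CC1.O=C[CH:9]=[CH2:4]>>O=C[C@H:9]1[C@:8]2(Cl)CC[C@@H:6]([CH:2]=[CH:7]2)[CH2:4]1`. In the diene `Cl[C:8]1=[CH:7][CH:2]=[CH:6]CC1` the chlorine sits on C8, a terminus that gains a bond, and the other terminus, C6, carries one hydrogen. In the dienophile `[CH2:4]=[CH:9]C=O` C9 bears the formyl group and C4 is a methylene end. Two bonds form, C8-C9 and C6-C4, and the reacting atoms make a ring of six atoms at an endo transition state, with the formyl group s-cis to the C9-C4 double bond. The second dienophile is `[CH2:4]=[CH:9]C(=O)C(F)(F)F`, where a trifluoromethyl group replaces the hydrogen on the carbonyl carbon. The varied group hangs on C9, an atom that gains a bond.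

From these structures the forecaster reasoned that the barrier should depend mainly on how strongly the carbonyl substituent depletes the vinyl bond of electrons. It reasoned that the three fluorines would make the acyl unit a stronger acceptor than the formyl group. It expected the trifluoroacetyl member to have the lower barrier. It guessed a size for that gap as well.

What follows is electronic energy at ωB97M-V/def2-TZVP on geometries from B3LYP-D3(BJ)/def2-SVP in the gas phase wherever nothing else is named, with each barrier counted from the separated molecules. The direction of the effect: the blind forecast that the trifluoroacetyl member would have the lower barrier holds: the barrier in electronic energy above the separated molecules at ωB97M-V/def2-TZVP//B3LYP-D3(BJ)/def2-SVP in the gas phase for the trifluoroacetyl member, 12.1 kcal/mol, is lower than that for the formyl member, 16.4 kcal/mol. For the gap itself, the blind forecast of 2.5 kcal/mol for the gap by which the trifluoroacetyl member would lie below the other, both barriers taken in electronic energy above the separated molecules at ωB97M-V/def2-TZVP//B3LYP-D3(BJ)/def2-SVP in the gas phase, came out 1.8 kcal/mol too small, which counts as a hit. The barrier in electronic energy above the separated molecules at ωB97M-V/def2-TZVP//B3LYP-D3(BJ)/def2-SVP in the gas phase of the trifluoroacetyl member lies 4.3 kcal/mol below that of the formyl member.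

Next come the transition states of the two members. C9 carries the changed group, and C8-C9 is its new bond. C8-C9 at the transition state of the trifluoroacetyl member, 2.92 Å, is longer than that bond at the transition state of the formyl member, 2.59 Å. At the other end of the dienophile, C6-C4 is the other new bond. C6-C4 at the transition state of the formyl member, 2.03 Å, is longer than that bond at the transition state of the trifluoroacetyl member, 1.99 Å.

Bond orders say how far each bond has come. Bond orders are Wiberg bond orders in the IAO basis, at B3LYP-D3(BJ)/def2-SVP. Within each member the two new bonds can be set against each other. At the transition state of the formyl member, C8-C9 is less advanced than C6-C4, and at the transition state of the trifluoroacetyl member, C6-C4 is further along than C8-C9. For the pair as a whole, the mean share of their change in bond order that the two forming bonds have made at the transition state of the formyl member, 34%, and that at the transition state of the trifluoroacetyl member, 31%, are about the same. How evenly the two bonds change is given by one number for each member: the synchronicity at the transition state of the formyl member, 0.58, is larger than that at the transition state of the trifluoroacetyl member, 0.35. Along the path, the transition state is early in both members.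

On the right-hand side stand the bicyclic products `O=C[C@@H]1C[C@@H]2C=C[C@@]1(Cl)CC2` and `O=C([C@@H]1C[C@@H]2C=C[C@@]1(Cl)CC2)C(F)(F)F`. The reaction energy in electronic energy between the separate, relaxed molecules of the two sides at ωB97M-V/def2-TZVP//B3LYP-D3(BJ)/def2-SVP in the gas phase for the formyl member, -37.1 kcal/mol, and that for the trifluoroacetyl member, -37.4 kcal/mol, are about the same.

Does the C8-C9 distance at the transition state go along with the barrier here?

In this pair the lower barrier in electronic energy above the separated molecules at ωB97M-V/def2-TZVP//B3LYP-D3(BJ)/def2-SVP in the gas phase goes with the longer C8-C9 distance at the transition state.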